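`Clc1ccc([N:8]=[N+:2]=[N-:9])cc1.C[C:5]#[CH:1]`

What does exchanging a methyl group for a hydroxymethyl group on the alkyne do to its ring-forming addition to an aryl azide?

The single change lies in the group on C5: the methyl member carries a methyl group there, the hydroxymethyl member a hydroxymethyl group, and nothing else differs. The two reactions are drawn as `Clc1ccc([N:8]=[N+:2]=[N-:9])cc1.C[C:5]#[CH:1]>>C[c:5]1[n:9][n:2][n:8](-c2ccc(Cl)cc2)[cH:1]1` and `Clc1ccc([N:8]=[N+:2]=[N-:9])cc1.OC[C:5]#[CH:1]>>OC[c:5]1[n:9][n:2][n:8](-c2ccc(Cl)cc2)[cH:1]1`. In the azide `Clc1ccc([N:8]=[N+:2]=[N-:9])cc1`, N8 carries the chlorophenyl ring, N2 stands in the middle of the chain and N9 at its end. In the alkyne, C1 carries the hydrogen and C5 carries the group. Two bonds form, N8-C1 and N9-C5, and a five-membered ring closes. The group sits on C5, an atom that gains a bond, and the oxygen of the hydroxymethyl group stands on the carbon next to C5. C1, the other end of the triple bond, carries the same hydrogen in both members.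

Three questions are open. What happens to the barrier? What do the two new bonds look like at the transition state in each member? What charge sits on C5, and where does each step end?

The barrier comes first. Unless the sentence names something else, read every energy as electronic energy at ωB97M-V/def2-TZVP on geometries from B3LYP-D3(BJ)/def2-SVP in the gas phase and every barrier as measured from the separated molecules. In the calculation, from the methyl member to the hydroxymethyl member the barrier in electronic energy above the separated molecules at ωB97M-V/def2-TZVP//B3LYP-D3(BJ)/def2-SVP in the gas phase goes down by 2.2 kcal/mol, from 20.9 kcal/mol to 18.7 kcal/mol.

Now the transition states. The bond orders are of Wiberg's kind, in the IAO basis and the charges are IAO charges, at B3LYP-D3(BJ)/def2-SVP. The group stands on C5. The bond to ask about next is N9-C5, and beside it N8-C1. How long is each? N8-C1 at the transition state of the methyl member, 2.21 Å, is longer than N9-C5, 2.15 Å, and N8-C1 at the transition state of the hydroxymethyl member, 2.21 Å, is longer than N9-C5, 2.16 Å. Setting the two members side by side, the two members are about the same in the N8-C1 distance, the N9-C5 distance, the charge on N8, the charge on N9 and the charge on C1, all at the transition state. Which of the two bonds has come further within each member? N9-C5 and N8-C1 are about equally far along at the transition state of the methyl member, and at the transition state of the hydroxymethyl member, N9-C5 and N8-C1 are about equally far along. As for the place on the path, the transition state is early in both members.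

The atom that bears the group remains. The charge on C5 at the transition state of the methyl member, -0.02 e, is more positive than that at the transition state of the hydroxymethyl member, -0.05 e.

Each step ends in a ring of C1, C5, N9, N2 and N8, with the chlorophenyl ring on N8. For the end of the path, the reaction energy in electronic energy between the separate, relaxed molecules of the two sides at ωB97M-V/def2-TZVP//B3LYP-D3(BJ)/def2-SVP in the gas phase for the hydroxymethyl member, -73.4 kcal/mol, is lower than that for the methyl member, -70.8 kcal/mol.

The same two barriers have a second reading, in which the barrier in electronic energy above the separated molecules at B3LYP-D3(BJ)/def2-SVP in the gas phase for the methyl member, 15.1 kcal/mol, is higher than that for the hydroxymethyl member, 11.9 kcal/mol.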